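Student: How high is the barrier when the hydroxyamino nitrogen of this compound moves over to the oxime nitrogen, and what does the transition state look like?

Let us begin with what the forecaster could see. It had the reactant `N/[C:9](=[N:2]/O)[C:7](=[O:6])[NH:1]O` and the product `N[C:9]([N:2](O)[NH:1]O)=[C:7]=[O:6]`, the list of bonds that change, and the method. It had no energy, no distance and no bond order from the calculation. The drawing itself tells this much. N1 carries a hydroxyl group and is bonded to the carbonyl carbon C7. N2 is the oxime nitrogen. C7 and N2 are both attached to C9, which also bears the amino group. In the step, N1-C7 breaks and N1-N2 forms, and the reacting atoms N1, C7, C9 and N2 make a ring of four atoms at the transition state. In the product C7 is a ketene carbon.

From this the forecaster reasoned that a heavy atom has to migrate across a four-centre array. It thought such an array geometrically awkward and electronically poorly suited to a single-step path, so the barrier was expected to be large. The forecaster argued that the amino group on C9 and the oxygen on N1 could help a little, but that neither would remove the cost of the four-centre array. The forecaster judged that the product should lie well above the reactant, since the nitrogen-nitrogen link between two hydroxylated nitrogens was thought to be weak. The forecaster inferred that the transition state would be late, with N1-C7 expected to be largely broken and N1-N2 expected to be substantially formed.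

Now to the calculation, geometry before energy. The bond being made appears at the optimised saddle point with an N1-N2 distance of 1.87 Å at the transition state, and its end value is an N1-N2 distance of 1.47 Å at the product end of the path. The blind forecast of 1.85 Å for N1-N2 at the transition state is 0.02 Å shorter than the calculated value and counts as a hit. The bond being given up starts from an N1-C7 distance of 1.34 Å at the reactant end of the path, and the saddle point has an N1-C7 distance of 1.56 Å at the transition state. On that distance, the forecast of 1.95 Å for N1-C7 is 0.39 Å longer than the calculated value.

How far have the bonds come? A word on definitions: the charges are IAO charges and the bond orders are of Wiberg's kind, in the IAO basis. By this count N1-N2 has made 55% of its change in bond order at the transition state, and N1-C7 has made 41% of its change in bond order. Over the pair, the two forming and breaking bonds have made 48% of their change in bond order on average. As to where the saddle point stands on the path, the blind forecast that the transition state would be late does not hold: the saddle point is central.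

That leaves your question about the height. For the convention, what follows is electronic energy at B3LYP-D3(BJ)/def2-SVP in the gas phase wherever nothing else is named, with each barrier counted from the minimum at the reactant end of the path. The ascent to the four-membered transition state is a barrier in electronic energy above the minimum at the reactant end of the path at B3LYP-D3(BJ)/def2-SVP in the gas phase that comes to 83.0 kcal/mol. The blind forecast of 55.0 kcal/mol for the barrier in electronic energy above the minimum at the reactant end of the path at B3LYP-D3(BJ)/def2-SVP in the gas phase lies 28.0 kcal/mol under the calculated value.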